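The forecaster thought of bending on seeing this drawing: `c1ccc(cc1[C:3]#[CH:9])Nc1c2cc(ccc2ncn1)-c1cn(nc1)C.C1([N:1]=[N+:4]=[N-:6])CCCCC1>>c1c(cn(n1)C)-c1ccc2c(c(Nc3cccc(-[c:3]4[n:6][n:4][n:1]([cH:9]4)C4CCCCC4)c3)ncn2)c1`. The drawing shows a cycloaddition of an azide to a terminal alkyne that gives the 1,4-triazole. The forecaster had the drawings, the changing bonds, the method and the questions, and no number. The forecaster thought that both the azide and the alkyne would have to bend away from linearity before useful orbital overlap could develop. That bending should cost energy. The forecaster reasoned that the ring system in the meta position should have little push-pull effect on the triple bond. The forecaster expected conjugation of the aryl ring with the alkyne to give only a modest lowering of the barrier. The forecaster judged the cyclohexyl group to be electronically close to a simple alkyl group. It expected a little pressure at N1 from that ring, and it thought the lone hydrogen on C9 would make the pairing tolerable. Dispersion contact between the large aromatic substrate and the cyclohexyl ring should take a little off the electronic barrier.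

For the two forming bonds, the forecaster reasoned that the terminal carbon C9 could approach closely. It reasoned that the aryl group at C3 could stabilise the developing electron imbalance there, so the bond at C9 should run ahead. It thought the surroundings of C3 would keep N6 further away. The forecaster expected a mild difference between the two lengths, with C9-N1 the shorter one at the transition state.

Now to the calculation. The coordinates and energies are those of a neural network potential, OrbMol v2. The potential approximates ωB97M-V/def2-TZVPD. Geometries and energies both carry a correction from a small network trained on like steps at the potential's target DFT level. For the energies, numbers mean gas-phase electronic energy, measured from the isolated molecules. This step carries a barrier that comes to 19.3 kcal/mol. The blind forecast of 20.0 kcal/mol for the barrier came out 0.7 kcal/mol too high. The reaction as a whole comes with an energy of reaction of -76.1 kcal/mol between the separate, relaxed molecules of both sides. The barrier belongs to a single initial conformer.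

The bonds come next. GFN2-xTB provided both the charges and the Wiberg bond orders. At the transition state the alkyne unit shows a C9-C3 bond order of 2.54 in the transition state. The azide unit there shows an N1-N4 bond order of 1.46 and an N4-N6 bond order of 2.10. The two new bonds stand at a C9-N1 bond order of 0.27 and a C3-N6 bond order of 0.23. The triazole of the product has a C9-N1 distance of 1.35 Å at the path's end and a C3-N6 distance of 1.36 Å at the path's end.

The geometry of the saddle point gives the remaining answers. On the side of the terminal carbon, the structure has a C9-N1 length of 2.09 Å at the saddle. The forecast of 2.07 Å for C9-N1 lay 0.02 Å too short. The other forming bond comes in with C3-N6 at 2.23 Å in the transition state. The forecast of 2.22 Å for C3-N6 turned out 0.01 Å too short.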